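`C[C:1](C)=[S+:8][O-:9].O=C/[CH:5]=[CH:7]/C(F)(F)F`

Two methyl groups sit on C1 of `C[C:1](C)=[S+:8][O-:9]`, and C1 is doubly bonded to S8, which bears the formal positive charge and carries O9 with the formal negative charge. The other partner, `O=C/[CH:5]=[CH:7]/C(F)(F)F`, has a formyl group on C5 and a trifluoromethyl group on C7, the two carbons of its double bond. The whole step is drawn as `C[C:1](C)=[S+:8][O-:9].O=C/[CH:5]=[CH:7]/C(F)(F)F>>C[C:1]1(C)[S:8][O:9][C@H:7](C(F)(F)F)[C@H:5]1C=O`.

The step drawn here, read from left to right, is a 1,3-dipolar cycloaddition of a sulfine (a thiocarbonyl oxide) to an alkene.

Reading the drawing across, C1-C5 forms and O9-C7 forms, while C1-S8 and C5-C7 each drop to a single bond. The product is a five-membered ring of C1, S8, O9, C7 and C5. The two methyl groups stay on C1, and the formyl and trifluoromethyl groups stay on their carbons. The saddle point discussed here is the exo one, with its reacting atoms in a ring of five and the formyl group s-trans to the C5-C7 double bond.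

From the structures alone, a forecaster would begin with the height of the barrier. The forecaster pictured C1 as the nucleophilic end of the dipole. The forecaster reasoned that the two methyl groups would raise the electron density on C1 and help its bond to C5. The forecaster judged the alkene strongly electron-poor, and it reasoned that the frontier-orbital gap should be small. Against this it expected a cost from C1 attaching to C5 rather than to the more electrophilic C7.

For the overall energy the forecaster reasoned that two pi bonds would be traded for a carbon-carbon and a carbon-oxygen sigma bond. It expected the carbon-sulfur pi bond to be a weak one to give up, and it thought the weak sulfur-oxygen single bond of the ring should limit the gain somewhat. The step was still expected to run clearly downhill.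

For the numbers that now come, barriers are counted from the separated molecules; unless something else is named they are given in electronic energy, in the gas phase, at ωB97M-V/def2-TZVP//B3LYP-D3(BJ)/def2-SVP. The climb to the saddle point comes out as a barrier in electronic energy above the separated molecules at ωB97M-V/def2-TZVP//B3LYP-D3(BJ)/def2-SVP in the gas phase that comes to 17.9 kcal/mol. The blind forecast of 15.0 kcal/mol for the barrier in electronic energy above the separated molecules at ωB97M-V/def2-TZVP//B3LYP-D3(BJ)/def2-SVP in the gas phase was 2.9 kcal/mol too low.

The same structures can be carried to other levels of theory. Keeping the structures of the saddle point and of the minima on both sides as B3LYP-D3(BJ)/def2-SVP gave them, the barrier in electronic energy above the separated molecules in the gas phase is 6.0 kcal/mol at B3LYP-D3(BJ)/def2-SVP, 9.8 kcal/mol at M06-2X/6-311+G(d,p), 17.2 kcal/mol at M06-2X/def2-TZVP, 15.8 kcal/mol at PBE0-D3(BJ)/def2-TZVP and 17.9 kcal/mol at ωB97M-V/def2-TZVP. The level that supplied the geometries serves as the point of comparison for the others. Set against B3LYP-D3(BJ)/def2-SVP, M06-2X/6-311+G(d,p)//B3LYP-D3(BJ)/def2-SVP raises the barrier, counted from the separated molecules, by 3.8 kcal/mol, both in electronic energy in the gas phase. In the same way, set against B3LYP-D3(BJ)/def2-SVP, M06-2X/def2-TZVP//B3LYP-D3(BJ)/def2-SVP raises the barrier, counted from the separated molecules, by 11.2 kcal/mol, both in electronic energy in the gas phase. Finally, set against B3LYP-D3(BJ)/def2-SVP, PBE0-D3(BJ)/def2-TZVP//B3LYP-D3(BJ)/def2-SVP raises the barrier, counted from the separated molecules, by 9.8 kcal/mol, both in electronic energy in the gas phase.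

The step leads on to the ring `CC1(C)SO[C@H](C(F)(F)F)[C@H]1C=O`. The path closes on a reaction energy in electronic energy between the minima at the two ends of the path at ωB97M-V/def2-TZVP//B3LYP-D3(BJ)/def2-SVP in the gas phase that comes to -23.8 kcal/mol. Beside it stands a reaction energy in electronic energy between the minima at the two ends of the path at B3LYP-D3(BJ)/def2-SVP in the gas phase that comes to -26.6 kcal/mol. The calculation also reports a reaction energy in electronic energy between the separate, relaxed molecules of the two sides at ωB97M-V/def2-TZVP//B3LYP-D3(BJ)/def2-SVP in the gas phase that comes to -30.2 kcal/mol. On the overall energy, the blind forecast of -28.0 kcal/mol for the reaction energy in electronic energy between the separate, relaxed molecules of the two sides at ωB97M-V/def2-TZVP//B3LYP-D3(BJ)/def2-SVP in the gas phase was 2.2 kcal/mol too high.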